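A: Start with the groups around the reacting atoms in `CNC(=O)c1nn(C)[c:3]c1N(C[CH:6]=[CH2:9])C(=O)c1ccccc1Cl>>CNC(=O)c1nn(C)[c:3]2c1N(C(=O)c1ccccc1Cl)C[CH:6][CH2:9]2`. C3 bears the radical and sits in the pyrazole ring, next to the nitrogen with the methyl group. The neighbouring ring carbon holds a nitrogen that carries the chlorobenzoyl group and the allyl group, whose methylene end is C9.

B: Which bonds change?

A: C9-C3 forms, C9-C6 falls to a single bond, and C6 carries the radical in the product. The change drawn is a closure of a six-membered ring by an aryl radical at an allyl group.

B: What would one expect from the structures alone?

A: The forecaster reasoned that a sigma radical of this kind would be very reactive. The forecaster thought the step would be strongly exothermic, so the transition state should be early and the forming bond long. The forecaster argued that the tether would have to bend to bring the alkene end to the radical lobe. It reasoned that freezing the rotations of the allyl chain would add a further free-energy cost.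

B: What does the saddle point show?

A: Its computed structure has C9-C3 of length 2.37 Å in the transition structure, with C9-C6 at 1.35 Å at the transition state. The forecast of 2.30 Å for C9-C3 lay 0.07 Å too short.

B: And C9-C6 on the two sides?

A: Flanking it are a C9-C6 distance of 1.32 Å at the path's start and a C9-C6 distance of 1.50 Å in the path's last minimum. The new ring closes with a C9-C3 length of 1.49 Å at the path's end.

B: How high is the climb?

A: Barriers start from the path's first minimum, in gas-phase free energy (low modes after Grimme, 298 K, 1 atm). Energies and structures were produced by the neural network potential OrbMol v2. The calculation arrives at a barrier of 4.2 kcal/mol. The blind guess of 9.5 kcal/mol for the barrier ended up 5.3 kcal/mol too high. The path was followed from a single starting conformer.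

B: And the energy of the product?

A: The ring closure carries a -41.7 kcal/mol reaction energy, between the two end minima. The potential was built to copy ωB97M-V with def2-TZVPD.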